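The bonds at stake are labelled in `C1COC([N+:4]([CH-:8][CH:5]=[CH2:9])=[CH2:2])O1>>C1COC([N:4]2[CH:8]=[CH:5][CH2:9][CH2:2]2)O1`: C2-C9 forms, N4-C2 drops to a single bond, C5-C9 drops to a single bond, and C8-C5 rises to a double bond. The step drawn here, read from left to right, is a 1,5-electrocyclisation of a C-vinyl azomethine ylide. No bond breaks outright in the drawing. On the left stands a molecule with an open reacting chain, neutral overall, that carries two formal charges on neighbouring atoms: a positive one on N4 and a negative one on C8. C2 is a methylene end on N4, and C9 is a methylene end on C5. C8 and C5 carry one hydrogen each. The one substituent on this chain is the dioxolane ring on N4, a five-membered ring with two oxygens, attached through the carbon that lies between them. On the right stands a dihydropyrrole, a neutral molecule with no formal charge on any atom. Its five-membered ring contains N4, C8, C5, C9 and C2, with nitrogen as the sole heteroatom, and C2 and C9 are adjacent methylene groups. The product molecule holds two rings, linked by the bond from N4 to the dioxolane carbon. Both reaction energies are taken between the reactant and the product, each at its lowest located minimum, the reactant side's energy being taken off the product side's; in this class one molecule becomes another; geometries, harmonic frequencies and energies are all computed at B3LYP-D3(BJ)/def2-SVP in the gas phase. A correction of +2.0 kcal/mol leads from this step's reaction energy of -40.4 kcal/mol in electronic energy to -38.4 kcal/mol with zero-point energy. The correction is a change in zero-point energy, the energy that every vibration keeps even at absolute zero: no molecule is gained or lost here, so the correction reflects stiffer or softer vibrations, not more or fewer of them. Over all 14,077 computed steps in which one molecule becomes another, whatever their class, none larger than 26 non-hydrogen atoms, 0.0 kcal/mol is the median correction, and from -0.9 kcal/mol to +1.8 kcal/mol lie four in five; for a step whose class is not counted, that gives: the electronic reaction energy as it stands, margin 1.8 kcal/mol. Set apart as this class, 124 counted steps show a median correction of +2.1 kcal/mol, with +1.8 kcal/mol to +2.5 kcal/mol for four in five; this step's own correction lies inside that range. The reaction energy with zero-point energy of a further step of this class is estimated by its electronic reaction energy plus 2.1 kcal/mol, the margin being 0.4 kcal/mol, as far as that range reaches from the median; what the margin covers is the correction's spread, not the error of a reaction energy. Worked on this step, the rule by the count of molecules keeps -40.4 kcal/mol; computed: -38.4 kcal/mol; 2.0 kcal/mol apart, outside the count's margin of 1.8 kcal/mol. With the class known, -40.4 kcal/mol plus 2.1 kcal/mol comes to -38.3 kcal/mol, which leaves 0.1 kcal/mol to the computed -38.4 kcal/mol, inside the class's margin of 0.4 kcal/mol; on this step the class's rule is the closer of the two.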